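Start at the reactant end, with nothing yet changed. One partner is the diazo ester `COC(=O)[CH:7]=[N+:6]=[N-:1]`. Its chain of three reacting atoms runs from the carbon C7, which carries the ester group and one hydrogen, through the central nitrogen N6 with its formal positive charge, to the terminal nitrogen N1 with its formal negative charge. The other partner is the nitroalkene `C[C:9]([N+](=O)[O-])=[CH2:2]`. Its double bond joins a plain methylene end, C2, to C9, and C9 carries both the methyl group and the nitro group.

The product is `COC(=O)[C@@H:7]1[N:6]=[N:1][C@@:9](C)([N+](=O)[O-])[CH2:2]1`, a five-membered ring holding two nitrogens joined by a double bond. Reading the drawings side by side gives the list of changes. C7-C2 forms, joining the ester-bearing carbon to the methylene end. N1-C9 forms, joining the terminal nitrogen to the carbon that holds the methyl and nitro groups. C7-N6 drops to a single bond, and C2-C9 drops to a single bond as well. The whole event, with labels, is `COC(=O)[CH:7]=[N+:6]=[N-:1].C[C:9]([N+](=O)[O-])=[CH2:2]>>COC(=O)[C@@H:7]1[N:6]=[N:1][C@@:9](C)([N+](=O)[O-])[CH2:2]1`. In the calculation the reacting atoms make a ring of five atoms at the transition state, with the ester carbonyl group and the adjacent C7-N6 bond in the arrangement called s-trans.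

That leaves several things open. Where along the path does the transition state lie? How far has each of the two new bonds come there? How high is the climb? And does the ring close in one go, or is there a stop on the way?

Two conventions are needed for what comes next. On the bonding side, the charges are IAO charges and the bond orders are of Wiberg's kind, in the IAO basis. On the energy side, barriers are counted from the complex of the two partners; unless something else is named they are given in electronic energy, in the gas phase, at B3LYP-D3(BJ)/def2-SVP.

Now walk the path from the reactant side. The thing to watch is the pair of gaps that have to close, the one between C7 and C2 and the one between N1 and C9. In the calculation, at 2% of the stretch of the path in which the bonds change the electronic energy at B3LYP-D3(BJ)/def2-SVP in the gas phase is 7.0 kcal/mol above the complex of the two partners, with C7-C2 at 2.57 Å (bond order 0.07), N1-C9 at 2.67 Å (0.04).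

Next, look for the top. According to the computed path, the transition state comes at 38% of the stretch of the path in which the bonds change, and judged by how far the bond changes have come, the transition state is early. At that place, at 38% of the stretch of the path in which the bonds change the electronic energy at B3LYP-D3(BJ)/def2-SVP in the gas phase is 16.5 kcal/mol above the complex of the two partners, with C7-C2 at 2.11 Å (bond order 0.42), N1-C9 at 2.33 Å (0.25). As for how the two new bonds compare there, C7-C2 is further along than N1-C9 at the transition state.

How high is that top? The path's own level yields a barrier in electronic energy above the complex of the two partners at B3LYP-D3(BJ)/def2-SVP in the gas phase that comes to 16.5 kcal/mol. A single-point energy on the same geometries returns a barrier in electronic energy above the complex of the two partners at ωB97M-V/def2-TZVP//B3LYP-D3(BJ)/def2-SVP in the gas phase that comes to 18.3 kcal/mol.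

Beyond the top, the question is where each new bond reaches the midpoint of its change. For the carbon-carbon link, C7-C2 is half changed at 42% of the stretch of the path in which the bonds change. For the nitrogen-carbon link, N1-C9 is half changed at 59% of that stretch.

Is there any resting place between the partners and the ring? On that point, the path runs in one stage.

Last, look at the product end, where the same two contacts are to be read as ring bonds. There, at 96% of the stretch of the path in which the bonds change the electronic energy at B3LYP-D3(BJ)/def2-SVP in the gas phase is 13.6 kcal/mol below the complex of the two partners, with C7-C2 at 1.56 Å (bond order 0.95), N1-C9 at 1.67 Å (0.84).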